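`[CH3:3][OH:1].CC(C)OC[CH:8]=[O:5]>>[CH2:3]=[O:1].CC(C)OC[CH2:8][OH:5]`

`[CH3:3][OH:1].c1cc(C[CH:8]=[O:5])ccn1>>[CH2:3]=[O:1].c1cc(C[CH2:8][OH:5])ccn1`

Each of the two reactions drawn here, read from left to right, is an uncatalysed transfer of two hydrogens from an alcohol to a carbonyl group.

What stays the same in both reactions is the hydrogen source and the reacting core. Methanol supplies H1 from its oxygen O1 and H3 from its carbon C3, and its partner in each case is an aldehyde whose carbonyl group consists of C8 and O5. In the isopropoxy member and the 4-pyridyl member alike, H3-C3 and O1-H1 break, while H3-C8 and H1-O5 form. H3 thus passes from carbon to carbon, and H1 from oxygen to oxygen. C3-O1 rises to a double bond and C8-O5 drops to a single bond. C8 is also bonded to a methylene carbon, present in both aldehydes. The one group that is changed stands on this methylene carbon, so it is bonded to no reacting atom and lies one carbon away from C8. In the isopropoxy member, that group is attached through its ether oxygen. In the 4-pyridyl member, it is a pyridine ring attached through the ring carbon opposite the nitrogen. This ring has six atoms. Methanol becomes formaldehyde in each reaction, and each aldehyde becomes a primary alcohol, with the former H3 on C8 and the former H1 on O5.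

Which barrier is the lower is said only for gaps over 1.0 kcal/mol; one set of geometries, from the gas phase, serves both media; a barrier means, for both members, the height above the separated molecules; the kind of energy and the level stay the same throughout: electronic energy, at B3LYP-D3(BJ)/def2-SVP.

In the gas phase the barrier is 19.5 kcal/mol for the isopropoxy member and 20.9 kcal/mol for the 4-pyridyl member; the isopropoxy member's is the lower by 1.4 kcal/mol.

For the isopropoxy member the barrier in a conductor-like polarizable continuum model of toluene is 21.0 kcal/mol, for the 4-pyridyl member it is 22.1 kcal/mol; between the two lies a gap of 1.1 kcal/mol, the isopropoxy member being the lower.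

The barriers move by +1.5 kcal/mol for the isopropoxy member and by +1.2 kcal/mol for the 4-pyridyl member between the gas phase and the conductor-like model of toluene; taken as the 4-pyridyl member's barrier less the isopropoxy member's, the gap is +1.4 kcal/mol in the gas phase and +1.1 kcal/mol in the conductor-like model of toluene, a move of 0.3 kcal/mol.

For the 251 pairs counted in this class, which 227 reactions make up, 1.4 kcal/mol is the median size of a barrier's move and 0.2 kcal/mol that of a gap's; eight of ten gaps move by 0.5 kcal/mol or less; the order that is called in the gas phase, in 135 pairs, stands in the conductor-like model of toluene in 120, is turned round in none and is too close to call in 15; this pair is among those counted.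

Where a further pair of the class comes in, the gap in the conductor-like model of toluene is estimated as the gap in the gas phase, plus or minus 0.5 kcal/mol in eight cases of ten; a single barrier is another matter: its median move, 1.4 kcal/mol, is at least twice the gap's, 0.2 kcal/mol; what is counted is what the change of medium does to a pair's gap, not the error of the continuum model.

Worked on this pair: a move of 0.3 kcal/mol, within the allowance of 0.5 kcal/mol; the order of the two holds, with the isopropoxy member the lower in the gas phase as in the conductor-like model of toluene.

How often such an estimate holds was counted on some computed cases of the class; for further cases it may hold less often.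

Outside that comparison, on the same geometries, the more reliable ωB97M-V/def2-TZVP gives gas-phase barriers of 28.4 kcal/mol for the isopropoxy member and 29.6 kcal/mol for the 4-pyridyl member.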